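Start with the groups that sit on or next to the reacting atoms, as the drawing gives them: `O=[C:8]=[CH:1]Cl.COC(OC)[CH:4]=[O:2]>>COC(OC)[C@H:4]1[C@H:1](Cl)[C:8](=O)[O:2]1`. The step drawn here, read from left to right, is a [2+2] cycloaddition of a ketene with a carbonyl compound to a beta-lactone.

Take the ketene, `O=[C:8]=[CH:1]Cl`, and ask what C1 carries. It carries a chlorine and a hydrogen, and a double bond joins it to C8. C8 bears no hydrogen at all: its neighbours are C1 and the ketene oxygen, with a double bond to each.

Now the partner, `COC(OC)[CH:4]=[O:2]`. This aldehyde has its carbonyl carbon at C4, double-bonded to O2. C4 also carries a hydrogen and a dimethoxymethyl group, a carbon with two methoxy groups and a hydrogen of its own. You therefore find two oxygens on the carbon bonded to C4, right beside the carbonyl group that reacts.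

Which bonds change? Two bonds form, both between the molecules. C1-C4 forms, joining the chlorine-bearing carbon of the ketene to the aldehyde carbon. C8-O2 forms, joining the middle carbon of the ketene to the aldehyde oxygen. Two other bonds stay in place and change their order: C1-C8 drops to a single bond, and C4-O2 drops to a single bond. And the other double bond at C8, the one to the ketene oxygen? You see it on both sides of the arrow, untouched as drawn.

What is new in the product, `COC(OC)[C@H:4]1[C@H:1](Cl)[C:8](=O)[O:2]1`? You now have a four-membered ring of C4, C1, C8 and O2, a lactone with its carbonyl group at C8. C1 bears the chlorine and a hydrogen, C4 bears the dimethoxymethyl group and a hydrogen, and both carbons are stereocentres as drawn.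

Counted from the separated molecules: electronic energies, gas phase, geometries from B3LYP-D3(BJ)/def2-SVP throughout. This step's barrier reads 15.3 kcal/mol at M06-2X/def2-TZVP and 14.6 kcal/mol at ωB97M-V/def2-TZVP, a move by -0.7 kcal/mol. That move has a median of -0.9 kcal/mol in its class (357 steps computed alike) and runs from -1.3 kcal/mol to 0.0 kcal/mol in eight of ten: this step lies inside that span. For a next step of this class computed alike: add the class's median to the barrier at M06-2X/def2-TZVP and allow for 0.9 kcal/mol: so near the sum came to the barrier at ωB97M-V/def2-TZVP in eight of ten or more of these steps. This step's own sum, 14.4 kcal/mol, misses its barrier at ωB97M-V/def2-TZVP by 0.2 kcal/mol: within the allowance.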